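Question: for the rearrangement `Fc1ccc([C@H:8]([CH2:3][CH:6]=[CH2:2])[CH:1]=[CH2:7])cc1>>Fc1ccc(/[CH:8]=[CH:1]/[CH2:7][CH2:2][CH:6]=[CH2:3])cc1`, how does the path run from the diene to its isomer, where does the transition state lie, and how high is the barrier?

Start from the drawn reactant, `Fc1ccc([C@H:8]([CH2:3][CH:6]=[CH2:2])[CH:1]=[CH2:7])cc1`. C8 is a methine carbon that bears three groups: the fluorophenyl ring, the vinyl group made of C1 and C7, and the allyl chain that begins at the methylene carbon C3 and goes on through C6 to the terminal carbon C2. C2 and C7 are unsubstituted alkene ends. In the product, `Fc1ccc(/[CH:8]=[CH:1]/[CH2:7][CH2:2][CH:6]=[CH2:3])cc1`, C8 stands next to the ring as one end of a trans double bond, and C7 and C2 are neighbouring methylene groups in the chain.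

Reading one structure against the other fixes the bond changes. C2-C7 forms. C3-C8 breaks. C6-C3 rises to a double bond and C8-C1 rises to a double bond. C2-C6 drops to a single bond and C1-C7 drops to a single bond. The six reacting atoms form a ring at the transition state, and the shape treated is the chair.

What would one expect from the structures alone? The forecaster reasoned that breaking and forming belong to one cyclic event across the six carbons, so it expected one stage and no intermediate. The forecaster argued that the aryl group on C8 should stabilise partial radical character there, so that C3-C8 would change before C2-C7. The forecaster thought that the bonding changes of such a shift are intrinsically symmetric, and it expected the transition state to be central. The forecaster reasoned that the aryl group would ease the partial breaking of C3-C8, and its barrier guess was made with that help counted in.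

Now along the path. Two conventions are needed: barriers are counted from the minimum at the reactant end of the path; unless something else is named they are given in electronic energy, in the gas phase, at B3LYP-D3(BJ)/def2-SVP. Further, by bond order is meant the Wiberg bond order in the IAO basis, by charge the IAO charge.

The place to look at is the top of the profile, with the two ends of the six-atom ring side by side: at 49% of the stretch of the path in which the bonds change the electronic energy at B3LYP-D3(BJ)/def2-SVP in the gas phase is 27.5 kcal/mol above the minimum at the reactant end of the path, with C2-C7 at 2.20 Å (bond order 0.39), C3-C8 at 2.12 Å (0.45). As to its position, the transition state comes at 49% of the stretch of the path in which the bonds change. The blind forecast that the transition state would be central holds: judged by how far the bond changes have come, the transition state is central.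

The climb to that point comes out as a barrier of 27.5 kcal/mol in electronic energy above the minimum at the reactant end of the path at B3LYP-D3(BJ)/def2-SVP in the gas phase. On the same geometry the second method yields a barrier of 34.9 kcal/mol in electronic energy above the minimum at the reactant end of the path at ωB97M-V/def2-TZVP//B3LYP-D3(BJ)/def2-SVP in the gas phase. Set against the height of the path itself, the blind forecast of 30.0 kcal/mol for the barrier in electronic energy above the minimum at the reactant end of the path at B3LYP-D3(BJ)/def2-SVP in the gas phase lies 2.5 kcal/mol over the calculated value.

Next, what do the same two contacts look like on the product side of the top? There, at 76% of the stretch of the path in which the bonds change the electronic energy at B3LYP-D3(BJ)/def2-SVP in the gas phase is 17.6 kcal/mol above the minimum at the reactant end of the path, with C2-C7 at 1.87 Å (bond order 0.77), C3-C8 at 2.37 Å (0.15).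

How do the two sigma bonds share the stretch? For the bond being made, C2-C7 is half changed at 56% of the stretch of the path in which the bonds change. For the bond being given up, C3-C8 is half changed at 46% of that stretch. Concerning the sequence, the blind forecast that C3-C8 would change before C2-C7 along the path has the numbers leaning in its favour: they put C3-C8 ahead, though not by enough on every measure for a firm call.

There remains the form of the profile as a whole: the forecast that the path would run in one stage holds: the path has a single stage.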